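`C[Si](C)(C)C/[C:3](=[N:5]\C)[N:7]=[N+:1]=[N-:9]>>C[Si](C)(C)C[c:3]1[n:5](C)[n:9][n:1][n:7]1`

`C/[N:5]=[C:3](\c1cccc([N+](=O)[O-])c1)[N:7]=[N+:1]=[N-:9]>>C[n:5]1[c:3](-c2cccc([N+](=O)[O-])c2)[n:7][n:1][n:9]1`

The two reactions shown share their class: either one, taken from left to right as drawn, is an azide-tetrazole ring closure.

The single change between the two structures is the group on C3: the (trimethylsilyl)methyl member has a (trimethylsilyl)methyl group there, and the 3-nitrophenyl member has a 3-nitrophenyl group. The left-hand side of each reaction is an open chain. N5 carries a methyl group and is drawn double-bonded to C3, and C3 is single-bonded to N7, the inner end of the azide group that runs from N7 through N1 to N9. N1 has a positive formal charge and N9 a negative one. The right-hand side of each reaction is a tetrazole, a five-membered ring of one carbon and four nitrogens. The new bond is N5-N9, and it closes the ring C3, N5, N9, N1, N7. No bond breaks as drawn. The formal charges on N1 and N9 are gone, and N5-C3, C3-N7 and N1-N9 are now all ring bonds.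

On both sides of both reactions, the group is bonded directly to C3, an atom whose bonds change. On the right-hand side, C3 lies between N5 and N7 in the ring. In the (trimethylsilyl)methyl member, a methylene carbon is the atom on C3, and the silicon stands on that carbon. In the 3-nitrophenyl member, a phenyl ring carbon is the atom on C3, and the nitro group stands at position three of that ring.

The four numbers rest on the structures optimised at B3LYP-D3(BJ)/def2-SVP; only the level changes; the reaction energies stay electronic and in the gas phase; which member has the lower, that is the more negative, reaction energy is said only for differences above 1.0 kcal/mol; one definition serves both members: right-hand side less left-hand side, taken between the reactant and the product, each at its lowest located minimum.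

The (trimethylsilyl)methyl member has a reaction energy of -16.6 kcal/mol at B3LYP-D3(BJ)/def2-SVP, the 3-nitrophenyl member one of -18.1 kcal/mol; the difference comes to 1.5 kcal/mol, and the lower value belongs to the 3-nitrophenyl member.

Taken at B3LYP-D3(BJ)/def2-TZVP, the reaction energy is -15.3 kcal/mol in the (trimethylsilyl)methyl member's case and -16.5 kcal/mol in the 3-nitrophenyl member's: a difference of 1.2 kcal/mol, and the 3-nitrophenyl member lies lower.

The 3-nitrophenyl member's reaction energy less the (trimethylsilyl)methyl member's equals the energy of an exchange on paper, in which the 3-nitrophenyl member's reaction runs forwards and the (trimethylsilyl)methyl member's backwards.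

Putting B3LYP-D3(BJ)/def2-TZVP in place of B3LYP-D3(BJ)/def2-SVP shifts the (trimethylsilyl)methyl member's reaction energy by +1.3 kcal/mol and the 3-nitrophenyl member's by +1.6 kcal/mol: the difference goes from -1.5 kcal/mol to -1.2 kcal/mol, a change of 0.3 kcal/mol.

In this class, where 447 pairs of 391 reactions are counted, a pair's difference changes by a median of 0.1 kcal/mol, against 0.1 kcal/mol for a reaction energy alone, both as sizes; in eight pairs out of ten the change is 0.3 kcal/mol or less; 162 pairs can be ranked at B3LYP-D3(BJ)/def2-SVP, and at B3LYP-D3(BJ)/def2-TZVP the ranking is unchanged in 153, reversed in none and lost, as too close, in 9; the pairs counted for the class include this pair.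

If a pair is a new one of this class, take the difference as it stands at B3LYP-D3(BJ)/def2-SVP and use that value at B3LYP-D3(BJ)/def2-TZVP: eight pairs out of ten stay within 0.3 kcal/mol; in 153 of the 162 ranked pairs the lower member stays the same; single reaction energies are shifted no more than differences in this class: 0.1 kcal/mol against 0.1 kcal/mol in the median; whether either level is right in itself, these counts do not say.

Carried over unchanged, this pair's difference would be off by 0.3 kcal/mol, within the 0.3 kcal/mol allowed; the 3-nitrophenyl member stays the lower member, at B3LYP-D3(BJ)/def2-SVP and at B3LYP-D3(BJ)/def2-TZVP.

How often such an estimate holds was counted on some computed cases of the class; for further cases it may hold less often.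

B3LYP-D3(BJ)/def2-TZVP puts the reaction energies too high: on the same geometries ωB97M-V/def2-TZVP gives -22.6 kcal/mol for the (trimethylsilyl)methyl member and -23.1 kcal/mol for the 3-nitrophenyl member.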